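`C/[C:4](C(=O)C(F)(F)F)=[S+:6]\[O-:3].FC[C:1]#[CH:7]`

Take the ring of five atoms in which the bonds change: C4, S6 and O3 come from one molecule, C1 and C7 from the other. You can follow them in the fluoro member: `C/[C:4](C(=O)C(F)(F)F)=[S+:6]\[O-:3].FC[C:1]#[CH:7]>>C[C@@:4]1(C(=O)C(F)(F)F)[S:6][O:3][C:1](CF)=[CH:7]1`. Two bonds form, C4-C7 and O3-C1, and the ring closes. C4-S6 drops to a single bond. C7-C1 is drawn as a triple bond on the left and as a double bond on the right. The product of this member is `C[C@:4]1(C(=O)C(F)(F)F)[CH:7]=[C:1](CF)[O:3][S:6]1`, and you can trace the ring through it from C4 to S6, O3, C1, C7 and back to C4.

What stays put across the series? All four members share `C/[C:4](=[S+:6]\[O-:3])C(=O)C(F)(F)F`. Its C4 bears a methyl group and a carbonyl group that carries a trifluoromethyl group, while S6 has the formal positive charge and O3 the formal negative charge.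

What differs, then? Look at the other partner. C7 bears a hydrogen in every member, and C1 bears a methylene carbon. The group on that methylene carbon is what varies, outside the ring and one carbon away from C1. In the fluoro member, `C#CCF`, a fluorine atom stands directly on the methylene carbon. In the trifluoromethyl member, `C#CCC(F)(F)F`, and the difluoromethyl member, `C#CCC(F)F`, a second carbon stands there, bearing three and two fluorine atoms. In the oxazol-2-yl member, `C#CCc1ncco1`, the methylene carbon is joined to a ring of five atoms, at the carbon between its nitrogen and its oxygen. You can sort them, then, into three members with fluorine in the group and one with a ring. All four have a ring of five reacting atoms at the transition state.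

Two questions are open. How high is the barrier in each member? And what else changes from member to member along with it?

Now for the energies: here the level is ωB97M-V/def2-TZVP//B3LYP-D3(BJ)/def2-SVP in the gas phase, energies are told in electronic energy and a barrier is measured from the separated molecules, save where something else is named. Start with two of the partners: the barrier in electronic energy above the separated molecules at ωB97M-V/def2-TZVP//B3LYP-D3(BJ)/def2-SVP in the gas phase for the fluoro member, 22.3 kcal/mol, is lower than that for the trifluoromethyl member, 23.5 kcal/mol. Then take the other two: the barrier in electronic energy above the separated molecules at ωB97M-V/def2-TZVP//B3LYP-D3(BJ)/def2-SVP in the gas phase for the difluoromethyl member, 23.0 kcal/mol, and that for the oxazol-2-yl member, 23.2 kcal/mol, are about the same. Across all four, the calculation finds a range of 1.2 kcal/mol between the lowest and the highest value of the barrier in electronic energy above the separated molecules at ωB97M-V/def2-TZVP//B3LYP-D3(BJ)/def2-SVP in the gas phase in the series.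

Does the reaction energy go along with the barrier? Take, from the calculation, a reaction energy for the fluoro member of -53.4 kcal/mol in electronic energy between the separate, relaxed molecules of the two sides at ωB97M-V/def2-TZVP//B3LYP-D3(BJ)/def2-SVP in the gas phase. Beside it stands a reaction energy for the trifluoromethyl member of -52.1 kcal/mol in electronic energy between the separate, relaxed molecules of the two sides at ωB97M-V/def2-TZVP//B3LYP-D3(BJ)/def2-SVP in the gas phase. Then comes a reaction energy for the difluoromethyl member of -52.9 kcal/mol in electronic energy between the separate, relaxed molecules of the two sides at ωB97M-V/def2-TZVP//B3LYP-D3(BJ)/def2-SVP in the gas phase. The fourth value is a reaction energy for the oxazol-2-yl member of -53.8 kcal/mol in electronic energy between the separate, relaxed molecules of the two sides at ωB97M-V/def2-TZVP//B3LYP-D3(BJ)/def2-SVP in the gas phase.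

Next, the geometry. How far apart are C4 and C7 when the system stands at the top of the climb? The optimised structures have a C4-C7 distance of 2.18 Å at the transition state of the fluoro member and a C4-C7 distance of 2.20 Å at the transition state of the trifluoromethyl member. In the remaining two you find a C4-C7 distance of 2.16 Å at the transition state of the difluoromethyl member and a C4-C7 distance of 2.20 Å at the transition state of the oxazol-2-yl member.

Let us turn to the electrons, with one note on terms: charges are IAO charges and bond orders are Wiberg bond orders in the IAO basis, at B3LYP-D3(BJ)/def2-SVP. C1 is the reacting atom joined to the methylene carbon, so it is the one to ask about. What charge does it carry? The calculation places 0.05 e on C1 at the transition state of the fluoro member and 0.06 e on C1 at the transition state of the trifluoromethyl member. For the other two partners you read 0.07 e on C1 at the transition state of the difluoromethyl member and 0.07 e on C1 at the transition state of the oxazol-2-yl member.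

How far have the new bonds come? The two forming bonds have made 31% of their change in bond order on average at the transition state of the fluoro member, and the two forming bonds have made 31% of their change in bond order on average at the transition state of the trifluoromethyl member. Likewise, the two forming bonds have made 31% of their change in bond order on average at the transition state of the difluoromethyl member, and the two forming bonds have made 31% of their change in bond order on average at the transition state of the oxazol-2-yl member.

How evenly do they change? You can put a number on that for each member, with a synchronicity of 0.85 at the transition state of the fluoro member and a synchronicity of 0.87 at the transition state of the trifluoromethyl member. The other two structures carry a synchronicity of 0.82 at the transition state of the difluoromethyl member and a synchronicity of 0.87 at the transition state of the oxazol-2-yl member.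

And where on the path do these saddle points lie? The transition state is early in all four members.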